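`CC(=O)OC[C:5]#[N+:6][N-:7][C:3](c1ccccc1)=[O:4]`

What is the barrier of the step below in two kinds of calculation on one set of geometries, where does it stand among the steps of its class, and what is to be allowed for on a next step of that class?

An acetoxymethyl group sits on C5, joined through its methylene carbon, and a phenyl ring sits on C3, as the reaction shows: `CC(=O)OC[C:5]#[N+:6][N-:7][C:3](c1ccccc1)=[O:4]>>CC(=O)OC[c:5]1[n:6][n:7][c:3](-c2ccccc2)[o:4]1`. The step drawn here, read from left to right, is a ring closure of an N-acyl nitrile imine to a 1,3,4-oxadiazole.

The reactant `CC(=O)OC[C:5]#[N+:6][N-:7][C:3](=[O:4])c1ccccc1` is an open chain of labelled atoms running C5, N6, N7, C3, O4. C5 is triply bonded to N6, which carries a formal positive charge. N7 carries a formal negative charge and is singly bonded to C3. C3 is the carbonyl carbon of a benzoyl group, doubly bonded to O4 and bonded to the phenyl ring. The acetoxymethyl group is an ester of acetic acid: its methylene carbon is bonded to C5 and to the ester oxygen, and its acetyl part stands outside the labelled chain. The two ends of that chain are C5 and O4, which share no bond as drawn.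

The product `CC(=O)OC[c:5]1[n:6][n:7][c:3](-c2ccccc2)[o:4]1` holds a new five-membered ring with two carbons, two nitrogens and one oxygen, and it carries no formal charges. The new bond C5-O4 closes this ring. C3-O4 drops to a single bond, N7-C3 rises to a double bond, and C5-N6 drops from a triple to a double bond in the Kekulé drawing. C5 now bears the acetoxymethyl group and O4, and C3 bears the phenyl ring, O4 and N7.

Barriers from the reactant at its lowest located minimum, in electronic energy, in the gas phase, on geometries optimised at B3LYP-D3(BJ)/def2-SVP. This step's barrier reads 6.6 kcal/mol at B3LYP-D3(BJ)/def2-SVP and 4.7 kcal/mol at ωB97M-V/def2-TZVP, a move by -1.9 kcal/mol. The 49 steps of its class computed alike show -1.4 kcal/mol in the median for that change, eight of ten between -2.2 kcal/mol and -1.3 kcal/mol: this step lies inside that span. The barrier at B3LYP-D3(BJ)/def2-SVP with the class's median added came within 0.8 kcal/mol of the barrier at ωB97M-V/def2-TZVP in eight of ten or more of these steps: allow for as much on a next step of the class. For this step too the sum came within the allowance: 5.2 kcal/mol, 0.5 kcal/mol from its barrier at ωB97M-V/def2-TZVP; without the median added the miss is 1.9 kcal/mol; this step is itself among the 49 steps counted.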